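Two bonds have to be made in `COC(=O)[C:5]1=[CH:7]C[CH:4]=[CH:3]1.FC(F)[CH:1]=[O:6]>>COC(=O)[C:5]1=[CH:3][C@@H:4]2C[C@H:7]1[O:6][C@H:1]2C(F)F`: C4-C1 and C7-O6. None has to be broken, but others change their order as drawn: C1-O6 drops to a single bond, C4-C3 drops to a single bond, C5-C7 drops to a single bond, and C3-C5 rises to a double bond. As drawn, from left to right, this step is a hetero-Diels-Alder reaction of a diene with a heterodienophile. The diene is a five-membered ring of C3, C4, C5, C7 and one methylene carbon, which links C4 to C7, and the ester group stands on C5. In the aldehyde, C1 carries the difluoromethyl group and O6 is the carbonyl oxygen. C4 and C7, the two ends of the diene, take up C1 and O6, and the methylene carbon remains as a one-carbon bridge between C4 and C7. At the saddle point the reacting atoms form a ring of six atoms, and the transition state is exo, with the difluoromethyl group as the reference group.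

The saddle point and the minima on both sides were optimised at B3LYP-D3(BJ)/def2-SVP; each other level in this paragraph is a single point on those geometries. The setting, unless another is named: electronic energy, B3LYP-D3(BJ)/def2-SVP, the gas phase, with a barrier measured from the separated molecules. How high does the saddle point stand, and how far does that number differ from level to level? The shifts come first, taken one functional after another, and within each functional one basis set after another. At the start of the series, set against B3LYP-D3(BJ)/def2-SVP, B3LYP/6-31G(d)//B3LYP-D3(BJ)/def2-SVP raises the barrier, counted from the separated molecules, by 6.1 kcal/mol; both barriers are in electronic energy in the gas phase. On the same basis set, set against B3LYP-D3(BJ)/def2-SVP, B3LYP-D3(BJ)/6-31G(d)//B3LYP-D3(BJ)/def2-SVP moves the barrier, counted from the separated molecules, by 0.9 kcal/mol: the two values count as about the same; both barriers are in electronic energy in the gas phase. On that basis set again, with another functional, set against B3LYP-D3(BJ)/def2-SVP, M06-2X/6-31G(d)//B3LYP-D3(BJ)/def2-SVP moves the barrier, counted from the separated molecules, by 0.8 kcal/mol: the two values count as about the same; both barriers are in electronic energy in the gas phase. With that functional and a different basis set, set against B3LYP-D3(BJ)/def2-SVP, M06-2X/def2-TZVP//B3LYP-D3(BJ)/def2-SVP raises the barrier, counted from the separated molecules, by 5.5 kcal/mol; both barriers are in electronic energy in the gas phase. For a further functional and basis set, set against B3LYP-D3(BJ)/def2-SVP, ωB97X-D/6-311+G(d,p)//B3LYP-D3(BJ)/def2-SVP raises the barrier, counted from the separated molecules, by 5.5 kcal/mol; both barriers are in electronic energy in the gas phase.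

Now the barriers themselves, in the same order of levels, with the geometry's own level at the head. In the calculation, with the saddle point and the minima on both sides kept as optimised at B3LYP-D3(BJ)/def2-SVP, the barrier in electronic energy above the separated molecules in the gas phase comes to 9.5 kcal/mol at B3LYP-D3(BJ)/def2-SVP, 15.6 kcal/mol at B3LYP/6-31G(d), 8.6 kcal/mol at B3LYP-D3(BJ)/6-31G(d), 10.3 kcal/mol at M06-2X/6-31G(d), 15.0 kcal/mol at M06-2X/def2-TZVP and 15.0 kcal/mol at ωB97X-D/6-311+G(d,p).

Now the reaction energies, in the same order of levels, for `COC(=O)C1=CCC=C1` and `O=CC(F)F` going to `COC(=O)C1=C[C@@H]2C[C@H]1O[C@H]2C(F)F`. The step has a -17.7 kcal/mol reaction energy between the separate, relaxed molecules of the two sides, in electronic energy at B3LYP-D3(BJ)/def2-SVP in the gas phase. Next comes a -12.0 kcal/mol reaction energy between the separate, relaxed molecules of the two sides, in electronic energy at B3LYP/6-31G(d)//B3LYP-D3(BJ)/def2-SVP in the gas phase. Then comes a -18.4 kcal/mol reaction energy between the separate, relaxed molecules of the two sides, in electronic energy at B3LYP-D3(BJ)/6-31G(d)//B3LYP-D3(BJ)/def2-SVP in the gas phase. The series continues with a -24.6 kcal/mol reaction energy between the separate, relaxed molecules of the two sides, in electronic energy at M06-2X/6-31G(d)//B3LYP-D3(BJ)/def2-SVP in the gas phase. It goes on with a -18.0 kcal/mol reaction energy between the separate, relaxed molecules of the two sides, in electronic energy at M06-2X/def2-TZVP//B3LYP-D3(BJ)/def2-SVP in the gas phase. It closes with a -17.0 kcal/mol reaction energy between the separate, relaxed molecules of the two sides, in electronic energy at ωB97X-D/6-311+G(d,p)//B3LYP-D3(BJ)/def2-SVP in the gas phase.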